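`C=C[C:2](=O)[C:7](C)(N)[CH3:6]`

C2-H6 has to form, and C6-H6 and C7-C2 have to break, in the step `C=C[C:2](=O)[C:7](C)(N)[CH3:6]>>C[C:7](N)=[CH2:6].C=C[CH:2]=O`. What changes in this step is this: a carbon-hydrogen bond forms, a carbon-carbon bond breaks, a carbon-hydrogen bond breaks and a carbon-carbon single bond becomes a double bond; the class of this step holds steps that start from one molecule, taken from two public data sets and computed anew, that share one pattern of such changes with it. Of a structure only the changing bonds, and which of them have an atom in common, decide on membership; 10 non-hydrogen atoms is the largest member's size. The reactant `C=C[C:2](=O)[C:7](C)([CH3:6])N` is a ketone: its carbonyl carbon C2 bears a vinyl group and is joined to C7, a carbon that carries an amino group and two methyl groups. One of these methyl groups contains C6, and H6 is one of its three hydrogens. C2 carries no hydrogen in the reactant, so H6 has to pass from C6 to C2. C6-H6 breaks and C2-H6 forms, and in the same step C7-C2 breaks, which separates the molecule into two. C7-C6 rises to a double bond. At the saddle point, C2, C7, C6 and H6 form a ring of four atoms. The products are an aldehyde and an enamine. In the aldehyde `C=C[CH:2]=O`, which is acrolein, C2 now bears the former H6, its oxygen and the vinyl group. In the enamine `[CH2:6]=[C:7](C)N`, C7 bears the amino group and the remaining methyl group and is double-bonded to C6, a methylene end. Both barriers are electronic energies in the gas phase, counted from the minimum at the reactant end of the path, on geometries from B3LYP-D3(BJ)/def2-SVP. From B3LYP-D3(BJ)/def2-SVP to ωB97M-V/def2-TZVP this step's barrier goes from 77.7 kcal/mol to 80.2 kcal/mol: by +2.5 kcal/mol. Of its class 309 steps are computed alike: for them that move has a median of +2.7 kcal/mol, and eight of ten lie between +0.1 kcal/mol and +5.4 kcal/mol: this step lies inside that span. For a next step of this class computed alike: add the class's median to the barrier at B3LYP-D3(BJ)/def2-SVP and allow for 2.7 kcal/mol: in eight of ten or more of these steps the sum lay that near the barrier at ωB97M-V/def2-TZVP. With nothing added this step's barriers at B3LYP-D3(BJ)/def2-SVP and at ωB97M-V/def2-TZVP lie 2.5 kcal/mol apart; with the median added the sum reads 80.4 kcal/mol and misses by 0.2 kcal/mol: within the allowance. This step is one of the 309 steps counted.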